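A: The forecaster saw the structures, the bonds that change, the level, the medium and what was asked, and it saw no number of the calculation.

B: Then start from the structures.

A: The step as drawn is `C[C:1]1=[C:2](c2cccc(F)c2)[CH2:6]O[CH2:5]1>>C[c:1]1[c:2](-c2cccc(F)c2)[cH:6]o[cH:5]1.[H][H]`. The step drawn here, read from left to right, is a loss of dihydrogen from a five-membered ring (a 1,4-elimination across the ring).

B: Which atoms take part?

A: C5 carries H5 and C6 carries H6, and both carbons are bonded to the ring oxygen. C1 bears the methyl group, C2 bears the fluorophenyl group, and the two are joined by the ring's double bond. H6-H5 forms, while H6-C6 and C5-H5 break.

B: What did the forecaster make of the cost?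

A: The forecaster reasoned that both carbon-hydrogen bonds would break at once while the new bond between the hydrogens would be only partly made. It reasoned that this would be costly. The ring oxygen should weaken both carbon-hydrogen bonds somewhat through lone-pair donation. The forecaster expected a barrier a little below that of a purely hydrocarbon ring.

B: And the look of the saddle point?

A: The forecaster pictured each carbon-hydrogen bond as clearly stretched at the transition state. It expected the bond between the hydrogens to be partly made and longer than in free dihydrogen. The forecaster concluded that the transition state would be central, neither clearly early nor late.

B: Now the calculation. What does the optimised structure show for the new bond?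

A: Dihydrogen has H6-H5 at 0.76 Å at the product end of the path, and the structure on the way there has H6-H5 at 1.05 Å at the transition state. The forecast of 1.02 Å for H6-H5 was 0.03 Å too short, which counts as a hit.

B: The breaking bond on C6?

A: The calculation has H6-C6 at 1.11 Å at the reactant end of the path and H6-C6 at 1.50 Å at the transition state. The forecast of 1.48 Å for H6-C6 was 0.02 Å too short, which counts as a hit.

B: And its partner on C5?

A: Here the path opens with C5-H5 at 1.11 Å at the reactant end of the path. H6-C6 at the transition state, 1.50 Å, and C5-H5, 1.52 Å, are about the same.

B: How far have these bonds come?

A: The charges are IAO charges and the bond orders are of Wiberg's kind, in the IAO basis, at B3LYP-D3(BJ)/def2-SVP. The saddle point carries a bond order of 0.43 for H6-H5 at the transition state, a bond order of 0.46 for H6-C6 and a bond order of 0.45 for C5-H5. The three forming and breaking bonds have made 48% of their change in bond order on average. At the transition state, C5-H5 and H6-C6 are about equally far along.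

B: And the ring skeleton?

A: Its carbon-carbon bonds show a bond order of 1.20 for C6-C2 at the transition state, a bond order of 1.23 for C1-C5 and a bond order of 1.51 for C2-C1.

B: What do the two hydrogens carry?

A: H6 has a charge of 0.11 e on H6 at the reactant end of the path and then a charge of 0.00 e on H6 at the transition state. H5 has a charge of 0.12 e on H5 at the reactant end of the path and then a charge of 0.00 e on H5 at the transition state.

B: What sort of transition state is this?

A: The blind forecast that the transition state would be central holds: the transition state is central. Along the path the bonds change in one stage, and along the path C5-H5 and H6-C6 change together.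

B: How high does the path climb?

A: Unless something else is named, barriers are counted from the reactant at its lowest located minimum and given in free energy (low modes after Grimme, 1 atm), in the gas phase, at PBE0-D3(BJ)/def2-SVP//B3LYP-D3(BJ)/def2-SVP.

B: Does a continuum medium move the barrier?

A: The barrier, counted from the reactant at its lowest located minimum, moves by 0.3 kcal/mol on the way from the gas phase into the SMD (solvation model based on density) continuum model of acetonitrile, at B3LYP-D3(BJ)/def2-SVP, in electronic energy: the two values count as about the same.

B: And across the functionals?

A: The barrier in free energy (low modes after Grimme, 1 atm) above the reactant at its lowest located minimum in the gas phase, always with the saddle point and the minima on both sides as optimised at B3LYP-D3(BJ)/def2-SVP, comes to 47.1 kcal/mol at B3LYP-D3(BJ)/def2-SVP, 47.1 kcal/mol at PBE0-D3(BJ)/def2-TZVP, 50.1 kcal/mol at ωB97M-V/def2-TZVP, 50.3 kcal/mol at ωB97X-D/def2-SVP and 46.2 kcal/mol at PBE0-D3(BJ)/def2-SVP. The blind forecast of 46.0 kcal/mol for the barrier in free energy (low modes after Grimme, 1 atm) above the reactant at its lowest located minimum at PBE0-D3(BJ)/def2-SVP//B3LYP-D3(BJ)/def2-SVP in the gas phase was 0.2 kcal/mol too low, which counts as a hit.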